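The alkene `C/[CH:4]=[CH:1]/CO` has one carbon substituent on each end of its double bond: a methyl group on C4 and a hydroxymethyl group on C1. Each of these two carbons also keeps one hydrogen, and the hydroxyl oxygen stands one carbon away from C1. The other partner, nitrous oxide, drawn as `[N-:8]=[N+:7]=[O:3]`, is a chain of three atoms: N8 at one end with the formal negative charge, the formally positive N7 in the middle, and O3 at the other end. Both ends of this chain can bind an alkene carbon, and the two alkene carbons carry different groups, so two orientations are possible.

Both orientations close a five-membered ring made of O3, N7, N8, C1 and C4. Path 1 joins the oxygen to the methyl-bearing carbon and the terminal nitrogen to the hydroxymethyl-bearing carbon: `[N-:8]=[N+:7]=[O:3].C/[CH:4]=[CH:1]/CO>>C[C@H:4]1[O:3][N:7]=[N:8][C@@H:1]1CO`. Here O3-C4 and N8-C1 are the new bonds. Path 2 reverses the pairing: `[N-:8]=[N+:7]=[O:3].C/[CH:4]=[CH:1]/CO>>C[C@H:4]1[N:8]=[N:7][O:3][C@@H:1]1CO`, with O3-C1 and N8-C4 as the new bonds. In both, C4-C1 drops to a single bond and O3-N7 drops to a single bond. Each product has the methyl group and the hydroxymethyl group on neighbouring ring carbons, and the two products differ in which of these carbons carries the ring oxygen.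

The forecaster reasoned, probably mistakenly, that N8 would be the nucleophilic end of the chain and that O3 would be its electrophilic end; in nitrous oxide the oxygen is usually the nucleophilic end and the terminal nitrogen the electrophilic one. It reasoned that the methyl group would be a pure donor and that C4 would be the better place for a developing positive charge. The hydroxymethyl group was expected to be a weaker donor with an inductively withdrawing oxygen, and C1 was then taken to be the slightly more electrophilic carbon, probably wrongly, since these effects point to C4 instead. From these premises the forecaster argued that the supposedly nucleophilic N8 should pair with C1, and that the bond to oxygen would leave the partial positive charge on C4. The forecaster thought that path 2 would invert these roles and would be disfavoured electronically. The forecaster expected that path 1 would have the lower barrier.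

Unless something else is named, barriers are counted from the separated molecules and given in electronic energy, in the gas phase, at ωB97M-V/def2-TZVP//B3LYP-D3(BJ)/def2-SVP. The blind forecast that path 1 would have the lower barrier does not hold: the barrier in electronic energy above the separated molecules at ωB97M-V/def2-TZVP//B3LYP-D3(BJ)/def2-SVP in the gas phase on path 2, 26.8 kcal/mol, and that on path 1, 27.5 kcal/mol, are about the same.

How far have the new bonds come at each saddle point? Bond orders are Wiberg bond orders in the IAO basis and charges are IAO charges, at B3LYP-D3(BJ)/def2-SVP. O3-C4 has made 34% of its change in bond order at the transition state of path 1, and N8-C1 has made 43% of its change in bond order. The second orientation pairs the atoms the other way: O3-C1 has made 33% of its change in bond order at the transition state of path 2, and N8-C4 has made 45% of its change in bond order. As for the position along each path, the transition state is early in both paths.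

Returning to the two barriers, the barrier in electronic energy above the separated molecules at ωB97M-V/def2-TZVP//B3LYP-D3(BJ)/def2-SVP in the gas phase of path 1 and that of path 2 lie 0.7 kcal/mol apart, which counts as about the same. Path 2 and path 1 lie too close to name a winner.

The two saddle points can still be compared atom by atom, starting with the ends of the chain. The charge on O3 at the transition state of path 1, -0.29 e, is more positive than that at the transition state of path 2, -0.32 e. At the nitrogen end, the charge on N8 at the transition state of path 1, -0.19 e, is more negative than that at the transition state of path 2, -0.16 e. The alkene carbons complete the comparison. The alkene side of path 1 shows a charge of -0.05 e on C4 at the transition state of path 1 and a charge of -0.14 e on C1. The alkene side of path 2 shows a charge of -0.08 e on C1 at the transition state of path 2 and a charge of -0.11 e on C4.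

Beyond the saddle points lie the two rings themselves, and the reaction energy in electronic energy between the separate, relaxed molecules of the two sides at ωB97M-V/def2-TZVP//B3LYP-D3(BJ)/def2-SVP in the gas phase on path 2, -16.2 kcal/mol, and that on path 1, -15.7 kcal/mol, are about the same. From the geometry calculations themselves, the barrier in electronic energy above the separated molecules at B3LYP-D3(BJ)/def2-SVP in the gas phase on path 2, 21.1 kcal/mol, and that on path 1, 21.5 kcal/mol, are about the same.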